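In `C[C:8]1=[C:4](c2cccc(C(F)(F)F)c2)[CH2:1][C:7](=O)[O:3][CH2:9]1` six atoms form one ring: C1, C4, C8, C9, O3 and C7. C8 bears a methyl group. C4, joined to C8 by the one carbon-carbon double bond of the ring, bears a phenyl ring with a trifluoromethyl group at its meta position. C1 is a methylene next to C4, and C9 is a methylene next to C8. C7 is the carbonyl carbon of the ring's ester group, bonded to C1 and to the ring oxygen O3, and O3 is also bonded to C9.

What does the step make of this ring? The reaction as drawn is `C[C:8]1=[C:4](c2cccc(C(F)(F)F)c2)[CH2:1][C:7](=O)[O:3][CH2:9]1>>C[C:8]([C:4](c1cccc(C(F)(F)F)c1)=[CH2:1])=[CH2:9].O=[C:7]=[O:3]`. The ring opens at two places and gives two molecules: C7 leaves with both of its oxygens as carbon dioxide, and the four carbons C1, C4, C8 and C9 remain as an open chain.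

Which bonds break? Two do, C1-C7 and C9-O3, and both are single bonds as drawn. They stand on the two sides of the O3-C7 link, which is kept and rises to a double bond in the carbon dioxide.

What becomes of the carbon chain? C1 and C9 end up as the methylene ends of `[CH2:9]=[C:8](C)[C:4](=[CH2:1])c1cccc(C(F)(F)F)c1`: C1-C4 rises to a double bond, C8-C9 rises to a double bond, and C4-C8 drops to a single bond. The one double bond between C4 and C8 thus gives way to two, one on each side of it. The methyl group stays on C8 and the aryl group on C4, so both substituents sit on the inner carbons of this diene, and the trifluoromethyl group takes no part in any bond change.

How high is the saddle point that joins these two ends of the path?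

Each number in a solvent rests on single points at the gas-phase geometries, in electronic energy at B3LYP-D3(BJ)/def2-SVP, and is set against the gas phase; the barrier is counted from the minimum at the reactant end of the path; up to 0.5 kcal/mol counts as about the same. The path from the ring to the diene and carbon dioxide has a barrier of 38.0 kcal/mol in the gas phase.

Acetonitrile lowers the barrier by 2.2 kcal/mol in the conductor-like model and lowers it by 1.2 kcal/mol in SMD. Toluene lowers the barrier by 1.1 kcal/mol in the conductor-like model and lowers it by 0.2 kcal/mol in SMD: the second counts as about the same as in the gas phase. In the conductor-like model the barrier comes out 1.1 kcal/mol lower in acetonitrile than in toluene.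

The charges are IAO charges. The labelled atoms are C1, C4, C7, C8, C9 and O3, the ring atoms as drawn: at them C1-C7 and C9-O3 break, C1-C4, C8-C9 and O3-C7 rise to a double bond, and C4-C8 drops to a single bond. The labelled atoms bear 0.27 e more charge, whatever its sign, at the transition state than at the reactant end of the path. Of every 100 steps computed alike whose labelled atoms bear over 0.10 e more charge, signs aside, at the transition state, acetonitrile in the conductor-like model lowers the barrier in 64, leaves it about the same in 20 and raises it in 16: this step is one of the 64 with the lower barrier; in SMD acetonitrile lowers this step's barrier.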